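A: Take the step as drawn: `C(CS(O)(=O)=O)Nc1c2c([nH]c(n2C)=O)[n:6]cn1.[CH2:9]([Br:3])C=C>>n1(c([nH]c2[n+:6]([CH2:9]C=C)cnc(NCCS(=O)(O)=O)c21)=O)C.[Br-:3]`. In the allyl bromide, C9 is a methylene group carrying Br3 and a vinyl group. In the substrate, N6 is a ring nitrogen of the six-membered ring, bonded to a ring carbon that bears hydrogen and to a fusion carbon. That fusion carbon carries the nitrogen-hydrogen group of the fused five-membered ring. The amino group with its sulfonic acid arm stands on another carbon of the six-membered ring.

B: Which bonds change?

A: N6-C9 forms and C9-Br3 breaks.

B: What happens here is a displacement of halide from an alkyl halide by the ring nitrogen of a pyridine-type heteroarene. What would one expect from these structures?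

A: The forecaster reasoned that two neutral molecules become a cation and an anion. It expected a late transition state with the carbon-bromine bond well stretched and the new nitrogen-carbon bond fairly advanced. The forecaster thought that the vinyl group should help the trigonal carbon at the saddle point. It argued that bromide should be a good leaving group. The amino group and the fused ring should feed electrons into the ring. The ring nitrogen-hydrogen group or the sulfonic acid arm could reach the departing bromide. All of this was expected to bring the barrier down.

B: What does the calculation find for the two bonds?

A: It has C9-Br3 at 1.95 Å at the start of the path and N6-C9 at 1.48 Å in the path's last minimum. The optimised structure shows lengths of 1.88 Å for N6-C9 and 2.63 Å for C9-Br3 in the transition state. On N6-C9, the forecast of 2.02 Å for N6-C9 proved 0.14 Å too long. The guess of 2.50 Å for C9-Br3 was 0.13 Å too short.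

B: And the bonding there?

A: The charges and the Wiberg bond orders stem from GFN2-xTB. The saddle point carries a bond order of 0.40 for N6-C9 at the transition state and a bond order of 0.41 for C9-Br3.

B: Which partner gives electrons?

A: The substrate has given up charge at the transition state, and the allyl bromide has taken up charge at the saddle point.

B: How large is the barrier?

A: The zero is the separated molecules, with gas-phase electronic energy, if nothing else is said. The origin of both geometries and energies is OrbMol v2 (a neural network potential). The climb comes out as a 33.2 kcal/mol barrier. The blind forecast of 17.0 kcal/mol for the barrier proved 16.2 kcal/mol too low. The path began from a single starting conformer. The potential was built to copy ωB97M-V with def2-TZVPD.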